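`CC(=O)c1cccc(-[c:7]2[n:8][s:1][c:5](=O)[o:3]2)c1>>CC(=O)c1cccc([C:7]#[N+:8][S-:1])c1.O=[C:5]=[O:3]` and `O=[c:5]1[o:3][c:7](-c2cccc(Oc3ccccc3)c2)[n:8][s:1]1>>O=[C:5]=[O:3].c1ccc(Oc2cccc([C:7]#[N+:8][S-:1])c2)cc1`.

Read from left to right, both reactions drawn here are of one class: each is a loss of carbon dioxide from a 1,3,4-oxathiazol-2-one to a nitrile sulfide.

The single change between the two structures: the acetyl member has an acetyl group on its benzene ring, and the phenoxy member has a phenoxy group in that same position. Everything else in the drawings is identical. Each reactant is a benzene ring bearing a five-membered heterocycle. Going round that heterocycle: C7, N8, S1, C5, O3, back to C7. C5 also carries a carbonyl oxygen outside the ring, and C7 is the atom attached to the benzene ring. The changed group stands meta to that attachment point, on no atom of a breaking bond and on no neighbour of one; its place is out on the benzene ring. In the acetyl member the ring carbon there holds the carbonyl carbon of the acetyl group; in the phenoxy member it holds an ether oxygen that leads on to a second benzene ring. In both members, two bonds break: C7-O3 and S1-C5. C7-N8 is drawn as a triple bond in the nitrile sulfide, where N8 carries a formal positive charge and S1 a formal negative one. C5-O3 is drawn as a double bond in carbon dioxide. Each member gives carbon dioxide, built from C5, O3 and the carbonyl oxygen, plus a nitrile sulfide that keeps the benzene ring with its acetyl or phenoxy group.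

The two barriers have the same kind of zero: the reactant at its lowest located minimum; the geometries come from B3LYP-D3(BJ)/def2-SVP for both kinds of energy, the harmonic frequencies from the same level; which barrier is the lower is said only for gaps over 1.0 kcal/mol; the numbers compared are barriers at B3LYP-D3(BJ)/def2-SVP in the gas phase; 298.15 K and 1 atm, ideal gas, are the conditions of the free energies.

In electronic energy the calculation gives 34.7 kcal/mol for the acetyl member and 33.5 kcal/mol for the phenoxy member; the phenoxy member's is the lower by 1.2 kcal/mol.

In free energy one finds a barrier of 31.3 kcal/mol for the acetyl member and of 29.8 kcal/mol for the phenoxy member: the phenoxy member has the lower barrier, by 1.5 kcal/mol.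

Going from electronic energy to free energy, the barrier of the acetyl member moves by -3.4 kcal/mol, that of the phenoxy member by -3.7 kcal/mol; with its sign, as the phenoxy member's barrier less the acetyl member's, the gap reads -1.2 kcal/mol and then -1.5 kcal/mol: a move of 0.3 kcal/mol.

For the 189 pairs counted in this class, which 157 reactions make up, a single barrier moves by a median of 3.3 kcal/mol, the gap of a pair by a median of 0.2 kcal/mol, signs left aside; eight of ten gaps stay within 0.5 kcal/mol; the order that is called in electronic energy, in 73 pairs, stands in free energy in 64, is turned round in none and is too close to call in 9; this pair is one of those counted.

Should a further pair of this class come up, the gap in free energy is usually found within 0.5 kcal/mol of the gap in electronic energy; the barriers themselves move at least twice as far: 3.3 kcal/mol in the median against 0.2 kcal/mol; these numbers are on the change of the kind of energy alone, not on how true the harmonic treatment is.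

For this pair the gap's move is 0.3 kcal/mol: within the 0.5 kcal/mol that covers eight cases of ten; and the order stands: the lower barrier is the phenoxy member's in electronic energy and in free energy.

How often such an estimate holds was counted on some computed cases of the class; for further cases it may hold less often.

On the same geometries the more reliable ωB97M-V/def2-TZVP gives electronic barriers of 42.3 kcal/mol for the acetyl member and 41.1 kcal/mol for the phenoxy member.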